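In `[CH3:5][OH:1].N#CC[N:6]=[CH2:4]>>[CH2:5]=[O:1].N#CC[NH:6][CH3:4]`, a hydroxyl group sits on C5, which bears three hydrogens including H5, and a cyanomethyl group sits on N6, while C4 carries two hydrogens. As drawn, from left to right, this step is an uncatalysed transfer of two hydrogens from an alcohol to an imine. The alcohol `[CH3:5][OH:1]` is methanol, with H1 on O1 and H5 on C5. The imine `[CH2:4]=[N:6]CC#N` has its double bond between C4 and N6. The products are formaldehyde, `[CH2:5]=[O:1]`, and the amine `[CH3:4][NH:6]CC#N`, in which N6 bears the former H1 and C4 is a methyl carbon that holds the former H5. Two bonds are new on the product side, H5-C4 and H1-N6, and two are gone, H5-C5 and O1-H1. C5-O1 rises to a double bond. C4-N6 drops to a single bond. Electronic energies in the gas phase are used throughout; the two levels differ in how the energy is computed, not in the structures: the geometries are those of B3LYP-D3(BJ)/def2-SVP; each reaction energy is taken between the separate, relaxed molecules of the two sides. This step's reaction energy reads -3.1 kcal/mol at M06-2X/def2-TZVP and -4.3 kcal/mol at ωB97M-V/def2-TZVP; the shift is -1.2 kcal/mol. In this class, with 168 steps counted, the shift has a median of -1.2 kcal/mol, eight of ten from -1.6 kcal/mol to -0.9 kcal/mol; this step, one of those counted, lies inside that span. For a further step in this class, the reaction energy at ωB97M-V/def2-TZVP is estimated as the one at M06-2X/def2-TZVP less 1.2 kcal/mol; 0.4 kcal/mol is the margin, as far as that span reaches from the median; such a margin covers the move from one level to the other and says nothing of the error left at the second. Worked on this step, -3.1 kcal/mol less 1.2 kcal/mol makes -4.3 kcal/mol: the value at ωB97M-V/def2-TZVP, to the tenth.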